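How far along its path does the saddle point of this step lie, how does that go with the reaction energy, and does this step go with its class?

At the reactant end of the path, before any bond has started to change, the molecule is the left side of `COC(OC)[C:2](=[O:6])[N:1](C)[SiH3:9]>>COC(OC)/[C:2]([O:6][SiH3:9])=[N:1]\C`. Read from the left, this reactant is an amide. C2 is its carbonyl carbon, and it carries O6 by a double bond and N1 by a single bond. N1 has three neighbours: C2, a methyl group and the silyl group, whose silicon Si9 bears three hydrogens. The third neighbour of C2 is a carbon that bears one hydrogen and two methoxy groups, which places a dimethoxymethyl group directly on C2. O6 has C2 as its one neighbour, and Si9 stands bonded to N1 alone among the reacting atoms. No atom carries a formal charge, and the molecule as drawn holds no ring.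

As drawn, from left to right, this step is a 1,3-shift of a silyl group from nitrogen to oxygen.

The account of the step starts at silicon. Si9-O6 forms. Si9-N1 breaks. One bond forms and one bond breaks, and the silyl group keeps its three hydrogens as it passes from one end of the chain N1, C2, O6 to the other. Inside that chain the drawing changes as well: N1-C2 rises to a double bond, and C2-O6 drops to a single bond. The right side of the reaction therefore shows a silyl imidate. There O6 links C2 to Si9, and N1 has two neighbours, C2 and the carbon of its methyl group. C2 carries the same three neighbours as in the reactant, with N1 now the doubly bonded one and O6 the singly bonded one. The dimethoxymethyl group on C2 and the methyl group on N1 stand in the same places at both ends of the path, and the drawing changes no bond inside either group. Both molecules are neutral, and each has the same atoms, arranged with silicon on a different end of the chain.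

A bond's progress is the share made of its change in Wiberg bond order from end to end of the path; the energies, electronic, in the gas phase, at B3LYP-D3(BJ)/def2-SVP, count from the minimum at the reactant end of the path. The step has a barrier of 14.5 kcal/mol and a reaction energy of +6.7 kcal/mol. At the saddle point Si9-O6 measures 1.93 Å (bond order 0.46) and Si9-N1 measures 2.03 Å (bond order 0.46). On the mean the two forming and breaking bonds have come 53% of their way at the saddle point; the 162 steps of its class computed alike show a median of 52%, eight of ten between 48% and 54%: this step lies at the upper edge of that span, within a point of its end. Of these steps the half with a reaction energy of +4.6 kcal/mol or under has its saddle points at a median of 50%, the other half at 53%: 3 points apart, the less uphill half the less far along, but step by step the tie is weak (a correlation of +0.47 between reaction energy and progress; under +0.50): in this class the two halves do not part clearly; this step is of the more uphill half. The 167 classes computed alike, cut in three by their median reaction energies: in the most downhill third (-107.9 kcal/mol to -35.0 kcal/mol) the classes' saddle points lie at a median of 26%, in the middle third at 39%, in the third at the uphill end (-7.8 kcal/mol to +38.4 kcal/mol) at 51%; this step's class, at +4.6 kcal/mol, is of the last third; for related steps textbooks know this direction, the more downhill the earlier the saddle point, as the Hammond postulate. Eight of ten or more of the steps of this step's class keep within 4 points of its median; allow for as much on a next step of the class.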